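`N#Cc1cccc([S@@:5](=O)[O:2][CH2:1][C:8]#[CH:3])c1`

I need C3-S5 made and C1-O2 broken, and the step as drawn is `N#Cc1cccc([S@@:5](=O)[O:2][CH2:1][C:8]#[CH:3])c1>>N#Cc1cccc([S@:5](=O)([CH:3]=[C:8]=[CH2:1])=[O:2])c1`. The step drawn here, read from left to right, is a [2,3] rearrangement of a propargyl sulfinate to an allenyl sulfone.

I start with the left side. S5 carries the aryl ring with its cyano group, a second oxygen that stays out of the change, and O2. O2 is joined to the methylene carbon C1. C1 is joined to C8, and C8 is triple-bonded to the terminal carbon C3, which bears one hydrogen.

Now the right side. S5 holds C3 directly. O2 stays on S5, drawn with a double bond. C1 has lost O2 and is a methylene end, double-bonded to C8. C8 is double-bonded to C3 as well, so C3, C8 and C1 form the allenyl group. The chain has turned round on sulfur: S5 held the end at C1 through O2, and now it holds the end at C3.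

I write down the drawn changes in the other bonds. C3-C8 is drawn triple on the left and double on the right. C8-C1 and O2-S5 are drawn single on the left and double on the right. I trace the reacting atoms: S5, O2, C1, C8, C3, and back to S5. That is a ring of five atoms at the transition state.

The structures are read, and I fix my terms for the numbers. For all that comes, barriers are counted from the minimum at the reactant end of the path; unless something else is named they are given in electronic energy, in the gas phase, at B3LYP-D3(BJ)/def2-SVP. Likewise, bond orders are Wiberg bond orders in the IAO basis.

I begin on the path at C3 and S5, the atoms that must join, and at C1-O2, the bond that must go. 1% into the stretch of the path in which the bonds change, the electronic energy at B3LYP-D3(BJ)/def2-SVP in the gas phase stands at 18.7 kcal/mol above the minimum at the reactant end of the path; C3-S5 is 2.62 Å long (bond order 0.06), C1-O2 is 1.46 Å long (0.91).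

Do C3-S5 and C1-O2 change together or one after the other? Along the path C1-O2 lags behind C3-S5. C3-S5 reaches half of its change at 33% of the stretch of the path in which the bonds change, and C1-O2 reaches half of its change at 63% of that stretch. The path runs in one stage.

Where does the transition state lie? The transition state comes at 47% of the stretch of the path in which the bonds change. And by bond order, how far have the two bonds come there? The two forming and breaking bonds have made 52% of their change in bond order at the transition state, on average: by that measure (under 40% early, over 60% late) it is central; where it lies on the way, in per cent of the stretch, is another measure.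

How high is that point? In the calculation the climb comes out as a 33.4 kcal/mol barrier in electronic energy above the minimum at the reactant end of the path at B3LYP-D3(BJ)/def2-SVP in the gas phase. Beside it stands a 28.7 kcal/mol barrier in electronic energy above the minimum at the reactant end of the path at ωB97M-V/def2-TZVP//B3LYP-D3(BJ)/def2-SVP in the gas phase.

I go back to C3-S5 and C1-O2 and read them at the transition state. 47% into the stretch of the path in which the bonds change, the electronic energy at B3LYP-D3(BJ)/def2-SVP in the gas phase stands at 33.4 kcal/mol above the minimum at the reactant end of the path; C3-S5 is 1.94 Å long (bond order 0.61), C1-O2 is 1.58 Å long (0.73). At 47% of that stretch the path is not yet at its end: the energy there lies 35.0 kcal/mol above the minimum at the product end of the path. The step as a whole comes to a -1.6 kcal/mol reaction energy in electronic energy between the minima at the two ends of the path at B3LYP-D3(BJ)/def2-SVP in the gas phase. A basis as small as def2-SVP describes oxidised sulfur poorly. On the same geometries the more reliable ωB97M-V/def2-TZVP gives this step a reaction energy of -13.9 kcal/mol.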